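Bonds to make and break, by label, in `C[Si](C)(C)[CH:6]=[N+:1]=[N-:4].FC(F)[C:5]#[CH:3]>>C[Si](C)(C)[C@@H:6]1[N:1]=[N:4][CH:3]=[C:5]1C(F)F`: C6-C5 and N4-C3 are the two new bonds, and no bond is drawn as breaking outright. As drawn, from left to right, this step is a 1,3-dipolar cycloaddition of a diazo compound to an alkyne.

Two molecules on the left. The diazo compound `C[Si](C)(C)[CH:6]=[N+:1]=[N-:4]` is a chain of C6, N1 and N4: C6 carries one hydrogen and a trimethylsilyl group, N1 in the middle has the formal plus charge, and N4 at the end has the formal minus charge. The alkyne `[CH:3]#[C:5]C(F)F` has its triple bond between C5 and C3; C3 is the terminal carbon with one hydrogen, and C5 carries the difluoromethyl group. One molecule on the right: `C[Si](C)(C)[C@@H:6]1[N:1]=[N:4][CH:3]=[C:5]1C(F)F`, a five-membered ring of C6, N1, N4, C3 and C5, with the two nitrogens adjacent. New bond C6-C5 joins the diazo carbon to the substituted alkyne carbon, and new bond N4-C3 joins the terminal nitrogen to the terminal alkyne carbon. C6-N1 drops to a single bond. C5-C3 is a double bond in the ring. The ring also has a double bond between N1 and N4, and it carries no formal charges. C6 is drawn as a stereocentre. The silicon-bearing C6 and the difluoromethyl-bearing C5 are ring neighbours.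

The comparison is of electronic energies in the gas phase; both levels are run on one set of geometries, from B3LYP-D3(BJ)/def2-SVP; reaction energies are differences between the separate, relaxed molecules of the two sides. From B3LYP/def2-SVP to B3LYP-D3(BJ)/def2-SVP this step's reaction energy goes from -54.1 kcal/mol to -62.7 kcal/mol; the shift is -8.6 kcal/mol. In this class, with 479 steps counted, the shift has its median at -7.3 kcal/mol; -9.5 kcal/mol to -5.5 kcal/mol holds eight of ten; among those counted, this step lies inside that span. Given a further step of the class, the reaction energy at B3LYP-D3(BJ)/def2-SVP is estimated as the one at B3LYP/def2-SVP less 7.3 kcal/mol, allowing 2.2 kcal/mol, as far as that span reaches from the median; it is the shift's spread that the margin measures: how near either level comes to the true value is another matter. Applied to this step, the rule turns -54.1 kcal/mol into -61.4 kcal/mol (less 7.3 kcal/mol), against -62.7 kcal/mol at B3LYP-D3(BJ)/def2-SVP, 1.3 kcal/mol away, inside the margin.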